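The forecaster's first thought on seeing `C/[CH:1]=[S+:8]/[O-:5].CC[C:9]#[C:2]C(=O)OC>>CC[C:9]1=[C:2](C(=O)OC)[C@H:1](C)[S:8][O:5]1` was that the oxygen end of the left-hand molecule should be its nucleophilic end. What do you see when you read the same drawing with me? The step drawn here, read from left to right, is a 1,3-dipolar cycloaddition of a sulfine (a thiocarbonyl oxide) to an alkyne. Partner A is `C/[CH:1]=[S+:8]/[O-:5]`, which bears C1, O5 and S8, and partner B is `CC[C:9]#[C:2]C(=O)OC`, which bears C2 and C9. Look at the labels: C1 carries a methyl group, C2 carries the ester group and C9 carries an ethyl group. The new bonds are C1-C2 and O5-C9, so two bonds form and a five-membered ring closes through C1, C2, C9, O5 and S8. C1-S8 drops to a single bond, and the triple bond between C2 and C9 ends up as a double bond in the ring.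

Now follow the forecast. Which end of the alkyne would suit the oxygen? The forecaster reasoned that the ester on C2 would polarize the triple bond. It argued that an incoming nucleophile should prefer C9, the carbon remote from the ester. The forecaster reasoned that the O5-C9 contact would carry the main electronic interaction and should be the shorter of the two at the transition state. The C1-C2 contact was expected to stay long.

How high should the barrier be? The forecaster argued that a sulfine should be a reluctant dipole. It reasoned that partner B would have to bend away from its linear shape on the way to the ring. The forecaster assumed that bringing two molecules together would add an entropic price to the free energy. The forecaster judged that these costs together would set its figure for the barrier. And where should the saddle point lie? The forecaster inferred that one bond ahead of the other and a triple bond only partly bent should put the transition state in the middle of the path.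

Now to the calculation, and start with the geometry, because that is what you can picture. How far apart are the reacting atoms at the saddle point? The optimised structure has C1-C2 measuring 2.33 Å at the transition state. The forecast of 2.35 Å for C1-C2 is 0.02 Å longer than the calculated value and counts as a hit. Beside it the structure has O5-C9 measuring 2.04 Å. The forecast of 2.10 Å for O5-C9 is 0.06 Å longer than the calculated value and counts as a hit. Both contacts have a destination as well: the path ends with C1-C2 measuring 1.52 Å at the product end of the path and O5-C9 measuring 1.35 Å.

What does it cost to reach that geometry? Energies are given in free energy (harmonic, 1 atm) at ωB97M-V/def2-TZVP//B3LYP-D3(BJ)/def2-SVP in the gas phase, unless something else is named, and a barrier is counted from the separated molecules. For the whole step the calculation has a reaction energy of -41.0 kcal/mol in free energy (harmonic, 1 atm) between the separate, relaxed molecules of the two sides at ωB97M-V/def2-TZVP//B3LYP-D3(BJ)/def2-SVP in the gas phase. How is the climb to the saddle point built? The 9.9 kcal/mol of electronic energy to distort partner A, the 12.1 kcal/mol of electronic energy to distort partner B and the electronic interaction energy of -16.6 kcal/mol between them add up to the barrier of 5.4 kcal/mol in electronic energy above the separated molecules at B3LYP-D3(BJ)/def2-SVP in the gas phase. Which partner pays the bigger bill? The electronic distortion energy of partner B at B3LYP-D3(BJ)/def2-SVP in the gas phase, 12.1 kcal/mol, is larger than that of partner A, 9.9 kcal/mol. And what does the barrier look like across the methods used on these same structures? With the saddle point and the minima on both sides kept as optimised at B3LYP-D3(BJ)/def2-SVP, the barrier in free energy (harmonic, 1 atm) above the separated molecules in the gas phase comes to 20.3 kcal/mol at B3LYP-D3(BJ)/def2-SVP, 28.6 kcal/mol at B3LYP-D3(BJ)/def2-TZVP, 25.5 kcal/mol at ωB97X-D/def2-SVP, 33.9 kcal/mol at ωB97X-D/def2-TZVP and 30.5 kcal/mol at ωB97M-V/def2-TZVP. The blind forecast of 27.0 kcal/mol for the barrier in free energy (harmonic, 1 atm) above the separated molecules at ωB97M-V/def2-TZVP//B3LYP-D3(BJ)/def2-SVP in the gas phase lies 3.5 kcal/mol under the calculated value.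

The last question concerns the bonding at the saddle point. By bond order is meant the Wiberg bond order in the IAO basis, by charge the IAO charge, at B3LYP-D3(BJ)/def2-SVP. The two new contacts show a C1-C2 bond order of 0.28 at the transition state and an O5-C9 bond order of 0.33. The bonds of the old framework show a C1-S8 bond order of 1.39, a C2-C9 bond order of 2.35 and an S8-O5 bond order of 1.13.

And the charges? On partner A, C1 has -0.34 e on C1 at the reactant end of the path and then -0.24 e on C1 at the transition state. O5 has -0.81 e on O5 at the reactant end of the path and then -0.70 e on O5 at the transition state. On partner B, C2 has -0.14 e on C2 at the reactant end of the path and then -0.18 e on C2 at the transition state. C9 has 0.05 e on C9 at the reactant end of the path and then 0.10 e on C9 at the transition state. Counted over whole molecules, partner A has given up 0.04 e of charge at the transition state, and partner B has taken up 0.04 e of charge at the transition state.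

How much of the road have the new bonds covered? C1-C2 has covered 28% of the way to its product bond order at the transition state, and O5-C9 has covered 29% of the way to its product bond order. At the transition state, O5-C9 and C1-C2 are about equally far along. On average the two forming bonds stand at 29% of their change in bond order at the transition state. Where on the path, then, does the saddle point lie? The blind forecast that the transition state would be central does not hold: the transition state is early.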